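Read the groups off the drawing: an acetyl group joined to a ketene in one molecule, an ethyl group on a terminal alkyne in the other: `C[C:5](=[O:9])[CH:3]=[C:2]=[O:7].CC[C:6]#[CH:4]>>CC[c:6]1[o:9][c:5](C)[cH:3][c:2](=[O:7])[cH:4]1`. The step drawn here, read from left to right, is a [4+2] cycloaddition of an alpha-oxoketene with an alkyne to a 4H-pyran-4-one.

Who is who? In `C[C:5](=[O:9])[CH:3]=[C:2]=[O:7]` the ketene unit is made of C3, C2 and O7, and C2 is its middle carbon, double-bonded to both neighbours. C3 bears one hydrogen and links the ketene to C5, the carbonyl carbon of the acetyl group. C5 carries a methyl group and the carbonyl oxygen O9. You can now read the atoms O9, C5, C3 and C2 as one row: double bond, single bond, double bond.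

And the other molecule? In `[CH:4]#[C:6]CC` the triple bond joins C4 and C6. C4 is the terminal carbon and bears one hydrogen, while C6 bears the ethyl group.

What has to change? Two bonds form between the molecules: O9-C6 joins the carbonyl oxygen to the alkyne carbon with the ethyl group, and C2-C4 joins the middle carbon of the ketene to the terminal alkyne carbon. O9-C5 drops to a single bond, C3-C2 drops to a single bond, and C5-C3 rises to a double bond. C6-C4 goes from a triple bond to a double bond.

What is new in the product, `CC[c:6]1[cH:4][c:2](=[O:7])[cH:3][c:5](C)[o:9]1`? A six-membered ring with O9 as its ring oxygen, and O7 outside the ring as the carbonyl oxygen on C2.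

Geometries from B3LYP-D3(BJ)/def2-SVP; on them electronic energies in the gas phase, barriers from the separated molecules. 17.6 kcal/mol at B3LYP/def2-SVP, 12.2 kcal/mol at B3LYP-D3(BJ)/def2-SVP: this step's barrier moves by -5.4 kcal/mol between the two. Among the 47 steps of its class computed alike the median move is -5.9 kcal/mol; between -7.9 kcal/mol and -5.5 kcal/mol lie eight of ten: this step lies over the upper end of that span. For a next step of this class computed alike: add the class's median to the barrier at B3LYP/def2-SVP and allow for 2.0 kcal/mol: so near the sum came to the barrier at B3LYP-D3(BJ)/def2-SVP in eight of ten or more of these steps. Held against this step: the sum, 11.7 kcal/mol, lies 0.5 kcal/mol from the barrier at B3LYP-D3(BJ)/def2-SVP, 12.2 kcal/mol: inside the allowance. With the geometries unchanged, a better level, ωB97M-V/def2-TZVP, gives this step a barrier of 20.1 kcal/mol.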